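`C=C[N:2]=[N+:4]=[N-:9].C[C:3]#[C:5]c1ccccn1`

What does swapping the vinyl group on N2 for an ethyl group do to this ring closure between an azide and an alkyne?

Let us begin with what the drawing tells you. Here is the vinyl reaction: `C=C[N:2]=[N+:4]=[N-:9].C[C:3]#[C:5]c1ccccn1>>C=C[n:2]1[n:4][n:9][c:3](C)[c:5]1-c1ccccn1`. The azide `C=C[N:2]=[N+:4]=[N-:9]` carries its vinyl group on N2, and the alkyne `C[C:3]#[C:5]c1ccccn1` carries a methyl group on C3 and a pyridine ring on C5. N2-C5 forms and N9-C3 forms, and these two new bonds close the ring. In the other member the azide is `CC[N:2]=[N+:4]=[N-:9]`, and the alkyne stays as it is. The one change sits directly on N2, an atom that gains a bond, and N2 bonds to the carbon bearing the pyridine ring.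

Before any number, here is what a forecaster expected from the structures alone. The forecaster reasoned that the flat vinyl group would conjugate with the nitrogen chain and lower the empty orbital of the azide. That should strengthen the interaction with the filled orbital of the alkyne. The forecaster pictured the vinyl group lying in the plane of the developing ring, away from the pyridine ring. The tetrahedral ethyl group should be pushed toward the pyridine ring on C5 and pay a cost there. Conjugation should also stabilise the starting azide and hold the benefit down. The forecaster concluded that the vinyl azide would have the lower barrier; it guessed a figure for the gap as well.

For the energies that come next, the level is ωB97M-V/def2-TZVP//B3LYP-D3(BJ)/def2-SVP in the gas phase and the energies are given in electronic energy, unless something else is named; a barrier is counted from the separated molecules. The blind forecast that the vinyl member would have the lower barrier does not hold: the barrier in electronic energy above the separated molecules at ωB97M-V/def2-TZVP//B3LYP-D3(BJ)/def2-SVP in the gas phase for the vinyl member, 20.3 kcal/mol, is higher than that for the ethyl member, 18.4 kcal/mol. On the size of the gap, the blind forecast of 1.5 kcal/mol for the gap by which the vinyl member would lie below the other, both barriers taken in electronic energy above the separated molecules at ωB97M-V/def2-TZVP//B3LYP-D3(BJ)/def2-SVP in the gas phase, came out 3.4 kcal/mol too large. The barrier in electronic energy above the separated molecules at ωB97M-V/def2-TZVP//B3LYP-D3(BJ)/def2-SVP in the gas phase of the ethyl member lies 1.9 kcal/mol below that of the vinyl member.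

Now take each transition state in turn. The change was made on N2, and the bond there is the one to ask about, with its partner N9-C3 beside it. Look at the two distances in the vinyl member: N9-C3 at the transition state of the vinyl member, 2.16 Å, is shorter than N2-C5, 2.23 Å. The ethyl member has its own pair: N9-C3 at the transition state of the ethyl member, 2.16 Å, is shorter than N2-C5, 2.22 Å.

To compare the progress of the two bonds, note that bond orders are Wiberg bond orders in the IAO basis, at B3LYP-D3(BJ)/def2-SVP. At the transition state of the vinyl member, N9-C3 and N2-C5 are about equally far along, and N9-C3 and N2-C5 are about equally far along at the transition state of the ethyl member. Setting the members side by side, the two members are about the same in the N2-C5 distance, the N9-C3 distance, the mean share of their change in bond order that the two forming bonds have made and the synchronicity, all at the transition state. As for the position on the path, the transition state is early in both members.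

The step ends in the triazole ring, `C=Cn1nnc(C)c1-c1ccccn1` for the vinyl member and `CCn1nnc(C)c1-c1ccccn1` for the ethyl member. The reaction energy in electronic energy between the separate, relaxed molecules of the two sides at ωB97M-V/def2-TZVP//B3LYP-D3(BJ)/def2-SVP in the gas phase for the ethyl member, -76.8 kcal/mol, is lower than that for the vinyl member, -71.7 kcal/mol.

For comparison, the barrier in electronic energy above the separated molecules at B3LYP-D3(BJ)/def2-SVP in the gas phase for the ethyl member, 12.1 kcal/mol, is lower than that for the vinyl member, 13.2 kcal/mol.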